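`c1c(/[C:3](=[C:9]2\C(=NN(C2=O)c2ccc(Cl)cc2)C)[N:6]2[CH2:8][CH2:5][CH:4]([CH3:2])[CH2:1][CH2:7]2)ccc(Cl)c1`

The rings first, in answer to your question about what moves here: a pyrazolone ring bears a chlorophenyl group on one nitrogen and a methyl group on the carbon beside its other nitrogen, and its ring carbon C9 is double-bonded to C3, which carries a further chlorophenyl group and the nitrogen N6 of a piperidine ring. Here it is: `c1c(/[C:3](=[C:9]2\C(=NN(C2=O)c2ccc(Cl)cc2)C)[N:6]2[CH2:8][CH2:5][CH:4]([CH3:2])[CH2:1][CH2:7]2)ccc(Cl)c1`. What happens here is a piperidine ring moving out of its chair. Walk around that ring and you pass N6, C7, C1, C4, C5 and C8, and then you are back at N6. The methyl group C2 sits on C4, the ring atom opposite N6, and everything else in the molecule hangs on N6 through C3. Behind the energies and coordinates stands OrbMol v2, which is a neural network potential. The drawing leaves several things open. Which way does C2 point at the start, and what shape does the ring reach? Does N6 stay in the plane of its neighbours? How deep does the ring pucker, how far does the C3-N6 bond turn, and what does the trip cost? The chair is the one in which C2 on C4 is equatorial. The two minima are a chair and a twist-boat. The potential was trained to match ωB97M-V with def2-TZVPD. The total of the bond angles around N6 goes from about 360° in the chair to 360° at the saddle and to about 360° in the twist-boat. The total pucker of the ring goes from 0.56 Å in the chair to 0.59 Å at the saddle and to 0.78 Å in the twist-boat. The twist about C3-N6 (zero when flat) is about 20° in the transition state. Barriers count from the starting form, as gas-phase electronic energy, except where stated. The ring needs a climb of 9.4 kcal/mol in electronic energy to the saddle point, alongside a free energy barrier of 9.9 kcal/mol at 298 K (low modes after Grimme). The barrier rests on a single initial conformer. The step ends 3.8 kcal/mol above its start in electronic energy. That leaves 5.6 kcal/mol in electronic energy for the reverse step. The free energy of the step at 298 K comes to 4.0 kcal/mol. The opposite chair lies beyond this step and was not computed.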